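`C[C:7]1=[N:3][O:4][C:5](C)([C:2](=O)O)C1`

Two bonds carry this rearrangement: C2-C7 forms and C5-C2 breaks. The starting material is `C[C:7]1=[N:3][O:4][C:5](C)([C:2](=O)O)C1`, a five-membered ring in which O4 links N3 to C5. C5 bears a methyl group and the carboxylic acid group, whose carbon is C2. C7, on the other side of the ring methylene, has a methyl group of its own and is drawn with a double bond to N3. The product is `C[C@:7]1([C:2](=O)O)C[C-:5](C)[O+:4]=[N:3]1`. There the acid group sits on C7, C5 is drawn with a negative charge, O4 with a positive one, and the double bond is drawn between O4 and N3. So the acid carbon leaves one ring carbon and lands on another, with a single methylene between them. The reacting atoms form a ring of four atoms at the transition state.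

For somebody who wants to know whether such a shift of an acid group is a realistic route, the structures leave several things open. How high is the barrier? Where along the path does the transition state lie? What do the old and the new bond to C2 look like there? And how much of the climb is given back once C2 has reached C7?

Two conventions come ahead of any number. On the bonds, by bond order is meant the Wiberg bond order in the IAO basis. On the energies, what follows is electronic energy at B3LYP-D3(BJ)/def2-SVP in the gas phase wherever nothing else is named, with each barrier counted from the minimum at the reactant end of the path.

Now follow C2 on its way across the ring. The place to look is the top of the path, where C2 stands between its two carbon partners and both distances can be read side by side. The calculation finds that at 65% of the stretch of the path in which the bonds change the electronic energy at B3LYP-D3(BJ)/def2-SVP in the gas phase is 61.4 kcal/mol above the minimum at the reactant end of the path, with C2-C7 at 1.99 Å (bond order 0.44), C5-C2 at 2.30 Å (0.28). As for the position of the top, the transition state lies at 65% of the stretch of the path in which the bonds change, and judged by how far the bond changes have come, the transition state is late. On the question of how many phases the event has, along the path the bonds change in one stage.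

That top sets the cost of the step, for which the calculation gives a 61.4 kcal/mol barrier in electronic energy above the minimum at the reactant end of the path at B3LYP-D3(BJ)/def2-SVP in the gas phase. A second functional on the same geometries gives a 65.4 kcal/mol barrier in electronic energy above the minimum at the reactant end of the path at ωB97M-V/def2-TZVP//B3LYP-D3(BJ)/def2-SVP in the gas phase.

What remains is the far side of the path. The things to look at there are the distance from C2 to its new partner C7, the gap it has left at C5, and the energy of a ring that is drawn with separated charges. Close to the product end, the calculation finds that at 97% of the stretch of the path in which the bonds change the electronic energy at B3LYP-D3(BJ)/def2-SVP in the gas phase is 50.4 kcal/mol above the minimum at the reactant end of the path, with C2-C7 at 1.68 Å (bond order 0.79), C5-C2 at 2.57 Å (0.05).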